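`Brc1ccc(-[n:5]2[n:7][cH:9][n:8][n:4]2)cc1`

We have a five-membered ring on the board, four nitrogens and one carbon. N5 carries the bromophenyl group, and its two neighbours in the ring are N7 and N4. C9 carries the only hydrogen of the ring and sits between N7 and N8. N8 and N4 carry no group at all, and they are bonded to each other.

Let us write the step out in full: `Brc1ccc(-[n:5]2[n:7][cH:9][n:8][n:4]2)cc1>>Brc1ccc([N-:5][N+:7]#[CH:9])cc1.[N:8]#[N:4]`.

The step drawn here, read from left to right, is a loss of dinitrogen from a 2-substituted tetrazole to a nitrile imine.

As drawn, two bonds break: C9-N8 and N5-N4. N8 and N4 leave as dinitrogen. N5, N7 and C9 remain on the bromophenyl group as an open chain, with a negative charge on N5, a positive charge on N7, and a triple bond between N7 and C9.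

What would one expect from these structures alone? The forecaster reasoned that the bromophenyl group on N5 would help to accommodate the negative charge developing there. It thought that dinitrogen would supply the driving force and that the charge-separated open chain would be the price. The forecaster judged the barrier from that balance. The forecaster reasoned that C9-N8 would stretch first, since its cleavage would free the carbon for the new triple bond to N7. It reasoned that conjugation with the aryl ring would stiffen N5-N4, which would then lag behind. The path was expected to run as one continuous stage through a single saddle. The forecaster reasoned that an uphill step should reach a transition state resembling the fragmented products. It judged that state late.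

Now we can follow the path, and we fix our terms before any energy goes on the board. Energies are given in electronic energy at B3LYP-D3(BJ)/def2-SVP in the gas phase and a barrier is counted from the minimum at the reactant end of the path, unless something else is named. By bond order is meant the Wiberg bond order in the IAO basis, by charge the IAO charge.

Let us keep our eyes on C9-N8 and N5-N4. At 51% of the stretch of the path in which the bonds change, the electronic energy at B3LYP-D3(BJ)/def2-SVP in the gas phase is 33.1 kcal/mol above the minimum at the reactant end of the path, with C9-N8 at 1.44 Å (bond order 1.05), N5-N4 at 2.20 Å (0.42).

Which of the two bonds moves ahead along the path? The blind forecast that C9-N8 would change before N5-N4 along the path does not hold: along the path N5-N4 changes before C9-N8. In the calculation, N5-N4 reaches half of its change at 29% of the stretch of the path in which the bonds change, and C9-N8 reaches half of its change at 62% of that stretch.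

As for the shape of the path, the blind forecast that the path would run in one stage does not hold: the path runs in two stages through a single transition state, with no minimum between them.

Where does the transition state lie? The transition state is reached at 67% of the stretch of the path in which the bonds change. The blind forecast that the transition state would be late holds: early or late is judged here by the bond orders: on average the two breaking bonds have come 70% of their way at the transition state (early under 40%, late over 60%), which makes it late; the place on the way, in per cent of the stretch, is a second measure.

How high is that saddle? The calculation gives a barrier of 47.7 kcal/mol at ωB97M-V/def2-TZVP//B3LYP-D3(BJ)/def2-SVP in the gas phase, in electronic energy, above the minimum at the reactant end of the path. Beside it stands a barrier of 40.0 kcal/mol at B3LYP-D3(BJ)/def2-SVP in the gas phase, in electronic energy, above the minimum at the reactant end of the path. The blind forecast of 38.0 kcal/mol for the barrier in electronic energy above the minimum at the reactant end of the path at B3LYP-D3(BJ)/def2-SVP in the gas phase proved 2.0 kcal/mol too low, which counts as a hit.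

Then we look once more at C9-N8 and N5-N4. At 100% of the stretch of the path in which the bonds change, the electronic energy at B3LYP-D3(BJ)/def2-SVP in the gas phase is 26.6 kcal/mol above the minimum at the reactant end of the path, with C9-N8 at 2.42 Å (bond order 0.08), N5-N4 at 2.50 Å (0.06).

The path goes on beyond the point at 100% of that stretch: the energy there is still 8.1 kcal/mol above the minimum at the product end of the path. The calculation finds a reaction energy of 18.5 kcal/mol at B3LYP-D3(BJ)/def2-SVP in the gas phase, in electronic energy, between the minima at the two ends of the path.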